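A: Here is the step: `C[N+:4]([B-:7](F)(F)[CH2:5][C:6](C1CC1)=[CH2:3])=[CH2:1]>>C[N:4]([B:7](F)F)[CH2:1][CH2:3][C:6](C1CC1)=[CH2:5]`. C3-C1 has to form and C5-B7 has to break.

B: Is that all the drawing demands?

A: The two sides differ in more than those. On the left the carbon double bond is C3-C6, and on the right it is C6-C5. C3-C6 drops to a single bond, and C6-C5 rises to a double bond. N4-C1 is double on the left and drops to a single bond on the right. The step drawn here, read from left to right, is a transfer of the allyl group from boron to the imine carbon within the adduct of an allylborane with an imine, over a ring of six, giving an aminoborane.

B: What sits on the reacting atoms?

A: C6 carries a cyclopropyl ring, N4 a methyl group and B7 two fluorine atoms. C1, C3 and C5 each carry two hydrogens on the left. N4 has a formal plus charge and B7 a formal minus charge there, and on the right both are neutral. B7-N4 is drawn single on both sides.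

B: So the open questions are these. Does the new carbon-carbon bond run ahead of the loss of the bond to boron, or the other way round? Does anything intervene between the two? And what does the saddle point look like?

A: The reacting atoms form a chair ring of six there. The optimised structure has a single imaginary frequency of 254i cm-1 and 2.16 Å for C3-C1 and 1.75 Å for C5-B7 at the transition state.

B: And at the ends of the path?

A: The calculation has C5-B7 measuring 1.64 Å at the reactant end of the path, and C3-C1 measuring 1.55 Å at the product end of the path. For the next part, by bond order is meant the Wiberg bond order in the IAO basis, by charge the IAO charge, at B3LYP-D3(BJ)/def2-SVP.

B: Then how far has each bond come at the saddle point?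

A: C3-C1 stands at 37% of its change in bond order at the transition state. C5-B7 stands at 21% of its change in bond order. The values behind this are a bond order of 0.39 for C3-C1 and a bond order of 0.67 for C5-B7.

B: What about B7-N4, which the drawing leaves alone, and N4-C1?

A: The saddle point has a bond order of 0.81 for B7-N4 and a bond order of 1.47 for N4-C1.

B: Which way does the sequence run along the path, and is there any pause in it?

A: Along the path C3-C1 changes before C5-B7, and the path has a single stage.

B: Which bond carries the motion over the saddle point?

A: Of the stretching of the two forming and breaking bonds in the imaginary mode, C3-C1 makes up 91%.

B: Does the charge on the imine carbon shift on the way up?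

A: The calculation places C1 with a charge of -0.05 e at the reactant end of the path, and C1 with a charge of -0.09 e at the transition state.

B: Where does the saddle point lie between reactant and product?

A: This is an early transition state. Put in one figure, the two forming and breaking bonds have made 29% of their change in bond order on average at the transition state.

B: Now the energies. How high is the climb?

A: The setting, unless another is named: free energy (harmonic, 1 atm), ωB97M-V/def2-TZVP//B3LYP-D3(BJ)/def2-SVP, the gas phase, with a barrier measured from the minimum at the reactant end of the path. The climb comes out as a 7.5 kcal/mol barrier in free energy (harmonic, 1 atm) above the minimum at the reactant end of the path at ωB97M-V/def2-TZVP//B3LYP-D3(BJ)/def2-SVP in the gas phase.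

B: And where does the step end?

A: It ends with a -22.3 kcal/mol reaction energy in free energy (harmonic, 1 atm) between the minima at the two ends of the path at ωB97M-V/def2-TZVP//B3LYP-D3(BJ)/def2-SVP in the gas phase.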